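`C/[N+:8]([O-:6])=[CH:9]/C1CC1.FC[C:2]#[CH:4]>>C[N:8]1[O:6][CH:4]=[C:2](CF)[C@@H:9]1C1CC1`

`C=C/[CH:9]=[N+:8](/C)[O-:6].FC[C:2]#[CH:4]>>C=C[C@@H:9]1[N:8](C)[O:6][CH:4]=[C:2]1CF`

Taken from left to right as drawn, the one reaction is a 1,3-dipolar cycloaddition of a nitrone to an alkyne and so is the other.

The single change between the two structures is the group on C9: the cyclopropyl member carries a cyclopropyl ring there, the vinyl member a vinyl group. On the left-hand side of each reaction stand two separate molecules. One is the nitrone, with the chain O6-N8-C9, a positive formal charge on N8 and a negative formal charge on O6. The other is the alkyne, with C2 and C4 as its triply bonded carbons; C2 bears a fluoromethyl group and C4 a hydrogen. On the right-hand side stands one molecule, which contains a ring of five atoms: N8, O6, C4, C2 and C9. Two bonds are new there, C9-C2 and O6-C4, the same two in both members. No link between two atoms is gone from the drawing: the double bond C9-N8 drops to a single bond, C2-C4 is a double bond on the right-hand side, and the formal charges on N8 and O6 have disappeared. The changed group sits directly on C9 on both sides, on an atom whose bonds change: C9 is joined to N8 on the left, and to N8 and C2 within the ring on the right.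

Both reaction energies are defined alike: the difference between the separate, relaxed molecules of the two sides, with the left-hand side subtracted; lower means more negative or less positive, and a lower member is named only where the two differ by more than 1.0 kcal/mol; the four numbers rest on the structures optimised at B3LYP-D3(BJ)/def2-SVP; gas phase and electronic energy are common to the four reaction energies. Taken at B3LYP-D3(BJ)/def2-SVP, the reaction energy is -52.7 kcal/mol in the cyclopropyl member's case and -46.1 kcal/mol in the vinyl member's; the difference comes to 6.6 kcal/mol, and the lower value belongs to the cyclopropyl member. At B3LYP-D3(BJ)/def2-TZVP, -43.7 kcal/mol is computed as the reaction energy of the cyclopropyl member, -38.8 kcal/mol as that of the vinyl member: the cyclopropyl member is lower in reaction energy by 4.9 kcal/mol. The difference, the vinyl member's reaction energy less the cyclopropyl member's, is what a formal exchange would cost or give: the vinyl member's reaction forwards together with the cyclopropyl member's backwards. The cyclopropyl member's reaction energy shifts by +9.0 kcal/mol between B3LYP-D3(BJ)/def2-SVP and B3LYP-D3(BJ)/def2-TZVP; the vinyl member's shifts by +7.3 kcal/mol; the difference reads +6.6 kcal/mol at B3LYP-D3(BJ)/def2-SVP and +4.9 kcal/mol at B3LYP-D3(BJ)/def2-TZVP and so changes by 1.7 kcal/mol. The count for this class covers 301 pairs built from 307 reactions: by size, reaction energies shift by 7.6 kcal/mol in the median and differences change by 0.6 kcal/mol; eight in ten differences change by no more than 1.0 kcal/mol; a lower member is named at B3LYP-D3(BJ)/def2-SVP in 193 pairs; at B3LYP-D3(BJ)/def2-TZVP that member stays lower in 177, gives way in none, and the call is too close in 16; this pair was itself counted. Looking ahead to the next pair of this class, the difference at B3LYP-D3(BJ)/def2-TZVP can be put equal to the one at B3LYP-D3(BJ)/def2-SVP, a rule that is off by 1.0 kcal/mol or less eight times out of ten; of the 193 ranked pairs the ranking survives in 177; for a single reaction energy the median shift is 7.6 kcal/mol, two times the difference's 0.6 kcal/mol or more; whether either level is right in itself, these counts do not say. Carried over unchanged, this pair's difference would be off by 1.7 kcal/mol, outside the 1.0 kcal/mol allowed; the cyclopropyl member stays the lower member, at B3LYP-D3(BJ)/def2-SVP and at B3LYP-D3(BJ)/def2-TZVP.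

How often such an estimate holds was counted on some computed cases of the class; for further cases it may hold less often.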